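`C[C:2](=[C:5]=O)/[CH:1]=[C:8](\N)O`

Note to self, the bonds to keep track of, by label, are C8-C2, C1-C5, C8-C1, C2-C1 and C2-C5, all in `C[C:2](=[C:5]=O)/[CH:1]=[C:8](\N)O>>C[C:2]12[C:5](=O)[CH:1]1[C:8]2(N)O`. The class of this step gathers steps that start from one molecule, drawn from a public data set and recomputed at one level, in each of which, as here, two carbon-carbon bonds form and two carbon-carbon double bonds become single bonds. In the steps of one class the same bonds change and the same ones share an atom; the members have at most 9 non-hydrogen atoms.

The reactant is a single open-chain molecule with a ketene unit at one end. That unit runs from the oxygen through C5 to C2, and C5 has a double bond on each side and bears nothing else. C2 carries a methyl group and is joined by a single bond to C1. C1 bears one hydrogen and has a double bond to C8. C8 is the other end of the chain and carries an amino group and a hydroxy group. Both of those heteroatoms stand on C8, and neither C1 nor C2 has one.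

Two new bonds are needed. C8-C2 forms, tying the end of the chain back to C2. C1-C5 forms, tying C1 to the ketene carbon. C8-C1 drops to a single bond, and C2-C5 drops to a single bond.

The product is a bicyclic ketone in which two three-membered rings, one closed by C5 and one closed by C8, share the C2-C1 edge. C5 is now a ring ketone carbon, C2 bears its methyl group and three ring carbons, C1 bears its hydrogen and three ring carbons, and C8 bears the amino and hydroxy groups and two ring carbons.

The two barriers told here count from the minimum at the reactant end of the path; in this class one molecule passes through the saddle point; all at B3LYP-D3(BJ)/def2-SVP in the gas phase, the geometries and harmonic frequencies too. Zero-point energy is what a molecule's vibrations keep at absolute zero; a barrier takes in its change from starting point to saddle point. This step's barrier: 42.9 kcal/mol in electronic energy, 42.2 kcal/mol with zero-point energy; the correction is -0.7 kcal/mol. Over 45 counted steps of the class: a median correction of -1.7 kcal/mol, -2.5 kcal/mol to -0.2 kcal/mol for four in five; this step's correction lies inside that range. A margin of 1.5 kcal/mol around the electronic barrier less 1.7 kcal/mol took in at least four in five of these steps: keep it for a further step. Here: 41.2 kcal/mol with the median correction, 42.2 kcal/mol by the calculation: 1.0 kcal/mol apart, inside the margin.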